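`N#[C:7][CH2:2][CH2:4][CH:5]=O`

Two bonds have to break, C4-C5 and C2-C7, and one has to be made: C5-C7 forms. The starting molecule is `N#[C:7][CH2:2][CH2:4][CH:5]=O`, a chain in which the cyano carbon C7 is joined to the methylene C2, C2 to the methylene C4, and C4 to the aldehyde carbon C5.

What is left when these changes are done? C2 and C4 keep only each other and their hydrogens, and C4-C2 rises to a double bond, which gives `C=C`. The cyano group and the aldehyde group, now joined directly, give `N#CC=O`.

What shape do the reacting atoms take at the saddle point? C7, C2, C4 and C5 form a ring of four atoms there, closed by the new contact between the two ends of the chain.

From where are the energies counted, and where do the geometries come from? The convention is this: barriers are counted from the minimum at the reactant end of the path; unless something else is named they are given in electronic energy, in the gas phase, at B3LYP-D3(BJ)/def2-SVP. The saddle point and the minima on both sides of it were optimised at that level, and every other level named below is a single point on those structures.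

How much does the barrier of this step depend on the level that evaluates it? Three other levels are at hand, and each is set against the geometry's own.

What does leaving out the dispersion correction do, with the basis set kept? For this saddle point, set against B3LYP-D3(BJ)/def2-SVP, B3LYP/def2-SVP//B3LYP-D3(BJ)/def2-SVP moves the barrier, counted from the minimum at the reactant end of the path, by 0.5 kcal/mol, which counts as about the same, both in electronic energy in the gas phase.

What comes of the next level, which differs in both its parts? In the calculation, set against B3LYP-D3(BJ)/def2-SVP, M06-2X/def2-TZVP//B3LYP-D3(BJ)/def2-SVP raises the barrier, counted from the minimum at the reactant end of the path, by 3.4 kcal/mol, both in electronic energy in the gas phase.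

And the last level? Here, set against B3LYP-D3(BJ)/def2-SVP, ωB97M-V/def2-TZVP//B3LYP-D3(BJ)/def2-SVP raises the barrier, counted from the minimum at the reactant end of the path, by 3.7 kcal/mol, both in electronic energy in the gas phase.

How high, then, are the barriers themselves, taken in the same order of levels? As computed, on the geometries optimised at B3LYP-D3(BJ)/def2-SVP, the saddle point's and those of the minima on both sides, the barrier in electronic energy above the minimum at the reactant end of the path in the gas phase comes to 85.0 kcal/mol at B3LYP-D3(BJ)/def2-SVP, 85.4 kcal/mol at B3LYP/def2-SVP, 88.3 kcal/mol at M06-2X/def2-TZVP and 88.6 kcal/mol at ωB97M-V/def2-TZVP.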